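`O=[C:6]=[CH:4]C(F)(F)F.COC(=O)OC[CH:7]=[O:9]`

The bonds to be made and broken all lie among C4, C6, C7 and O9, and they can be read off the reaction as drawn: `O=[C:6]=[CH:4]C(F)(F)F.COC(=O)OC[CH:7]=[O:9]>>COC(=O)OC[C@@H:7]1[C@@H:4](C(F)(F)F)[C:6](=O)[O:9]1`. The step drawn here, read from left to right, is a [2+2] cycloaddition of a ketene with a carbonyl compound to a beta-lactone.

On the left stands the ketene. Its central carbon, C6, carries a double bond to the terminal oxygen and another double bond to C4. C6 bears no hydrogen. C4 bears one hydrogen and a trifluoromethyl group. On the right stands an aldehyde. Its carbonyl carbon, C7, is double-bonded to O9 and bears one hydrogen and a methylene group. That methylene carbon is attached through an oxygen atom to a methyl carbonate group. The carbonate has a carbonyl group of its own, which carries no label and is drawn the same way on both sides of the arrow.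

Two bonds form. C4 of the ketene joins C7 of the aldehyde in a new carbon-carbon bond, C4-C7. C6 of the ketene joins O9 of the aldehyde in a new carbon-oxygen bond, C6-O9. The other two changes are changes of bond order. C4-C6 drops to a single bond, and C7-O9 drops to a single bond.

What is new in the product is a four-membered ring of C4, C6, O9 and C7. C6 is the ring's carbonyl carbon, and it keeps the terminal oxygen as a double bond. C4 bears the trifluoromethyl group, and C7 bears the carbonate side chain. Each of these two carbons also bears one hydrogen and is a stereocentre, and the product is drawn as one stereoisomer.

Counted from the separated molecules: electronic energies, gas phase, geometries from B3LYP-D3(BJ)/def2-SVP throughout. Between B3LYP-D3(BJ)/def2-SVP and B3LYP-D3(BJ)/def2-TZVP this step's barrier moves by +4.1 kcal/mol: from 18.2 kcal/mol to 22.3 kcal/mol. Of its class 357 steps are computed alike: for them that move has a median of +3.0 kcal/mol, and eight of ten lie between +2.2 kcal/mol and +4.1 kcal/mol: this step lies at the upper edge of that span. The barrier at B3LYP-D3(BJ)/def2-SVP with the class's median added came within 1.1 kcal/mol of the barrier at B3LYP-D3(BJ)/def2-TZVP in eight of ten or more of these steps: allow for as much on a next step of the class. For this step the sum is 21.2 kcal/mol and the barrier at B3LYP-D3(BJ)/def2-TZVP 22.3 kcal/mol: 1.1 kcal/mol apart, within the allowance.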